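`F[C:7]1=[CH:2][C@H:3]2O[C@@H:1]1[CH:9]=[CH:5]2>>F[C:7]#[CH:2].o1[cH:3][cH:5][cH:9][cH:1]1`

`COC(=O)C[C:7]1=[CH:2][C@@H:3]2O[C@H:1]1[CH:9]=[CH:5]2>>COC(=O)C[C:7]#[CH:2].o1[cH:3][cH:5][cH:9][cH:1]1`

One class holds both reactions shown: taken from left to right as drawn, either one is a retro-Diels-Alder loss of an alkyne from a 7-oxanorbornadiene to a furan.

Both members share one skeleton on the left-hand side, a bicycle in which an oxygen atom bridges C1 and C3, and both give the same furan on the right-hand side, its ring made of that oxygen with C3, C5, C9 and C1. The other product is an alkyne built from C7 and C2. Two bonds break in each reaction, C3-C2 and C1-C7, and these cut the two-carbon unit out of the bicycle. The double bond C7-C2 rises to a triple bond. C3-C5 and C9-C1, single on the left, each rise to a double bond, and C5-C9 drops to a single bond. The right-hand side holds no bond between atoms that stand unbonded on the left. In the fluoro member a fluorine atom is attached to C7; in the (methoxycarbonyl)methyl member a methylene carbon is attached to C7, with the ester function beyond that carbon. On the left-hand side the group sits on C7, whose bond to C1 breaks. On the right-hand side it sits on C7 at one end of the triple bond, with a hydrogen atom on C2 at the other.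

Lower means more negative or less positive, and a lower member is named only where the two differ by more than 1.0 kcal/mol; for both members the reaction energy is taken between the separate, relaxed molecules of the two sides, right-hand side less left-hand side; the four reaction energies are electronic energies, computed for the gas phase; structures are not part of the comparison: reactants and products are those optimised at B3LYP-D3(BJ)/def2-SVP for both levels. Taken at B3LYP/def2-SVP, the reaction energy is 18.4 kcal/mol in the fluoro member's case and 7.1 kcal/mol in the (methoxycarbonyl)methyl member's; the difference comes to 11.3 kcal/mol, and the lower value belongs to the (methoxycarbonyl)methyl member. At B3LYP-D3(BJ)/def2-SVP the fluoro member shows a reaction energy of 23.4 kcal/mol, the (methoxycarbonyl)methyl member one of 14.5 kcal/mol; the (methoxycarbonyl)methyl member's reaction energy is the lower of the two, by 8.9 kcal/mol. The (methoxycarbonyl)methyl member's reaction energy less the fluoro member's equals the energy of an exchange on paper, in which the (methoxycarbonyl)methyl member's reaction runs forwards and the fluoro member's backwards. On going from B3LYP/def2-SVP to B3LYP-D3(BJ)/def2-SVP the reaction energy of the fluoro member shifts by +5.0 kcal/mol, the one of the (methoxycarbonyl)methyl member by +7.4 kcal/mol; the difference reads -11.3 kcal/mol at B3LYP/def2-SVP and -8.9 kcal/mol at B3LYP-D3(BJ)/def2-SVP and so changes by 2.4 kcal/mol. The count for this class covers 202 pairs built from 157 reactions: the median sizes are 7.0 kcal/mol for the shift of a reaction energy and 0.3 kcal/mol for the change of a difference; in eight pairs out of ten the change stays at 0.9 kcal/mol or less; for the 103 pairs that can be ranked at B3LYP/def2-SVP, the ranking at B3LYP-D3(BJ)/def2-SVP is the same in 98, reversed in none and too close to call in 5; this pair is one of the pairs counted for the class. Looking ahead to the next pair of this class, the difference at B3LYP/def2-SVP serves as the estimate at B3LYP-D3(BJ)/def2-SVP, to within 0.9 kcal/mol eight times out of ten; the lower member stays the lower in 98 of 103 pairs that can be ranked; a difference changes by 0.3 kcal/mol in the median, a reaction energy on its own shifts by 7.0 kcal/mol: at least twice as much; agreement between the two settings is counted; the accuracy of either level is a separate matter. This pair: a change of 2.4 kcal/mol in the difference, outside the 0.9 kcal/mol that covers eight pairs in ten; the (methoxycarbonyl)methyl member stays the lower member, at B3LYP/def2-SVP and at B3LYP-D3(BJ)/def2-SVP.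

How often such an estimate holds was counted on some computed cases of the class; for further cases it may hold less often.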